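The forecaster could see the structures and the bonds that change, but it could see none of the calculation's numbers. The step as drawn is `C[C:1]#[N+:6][N-:3]c1ccccc1.COC[C:5]#[CH:7]>>COC[c:5]1[n:3](-c2ccccc2)[n:6][c:1](C)[cH:7]1`. The step drawn here, read from left to right, is a 1,3-dipolar cycloaddition of a nitrile imine to an alkyne. Partner A is `C[C:1]#[N+:6][N-:3]c1ccccc1`, which bears C1, N3 and N6, and partner B is `[CH:7]#[C:5]COC`, which bears C5 and C7.

What can be read off the drawing alone? C1 bears a methyl group, N3 a phenyl group, C5 a methoxymethyl group and C7 a hydrogen. Partner A links its two reacting ends through N6, and partner B offers the triple bond between C5 and C7. Two bonds form, C1-C7 and N3-C5. The drawn product carries a new ring of five atoms.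

How high should the barrier be? The forecaster reasoned that partner A should be a reactive dipole. The forecaster judged that the methoxymethyl group should polarize the alkyne only weakly. The forecaster assumed that the phenyl group on N3 would leave the approach open. The forecaster concluded that the addition should be easy and strongly downhill.

How long should the two forming bonds be at the transition state? The forecaster argued that C1 should be the more reactive end of the dipole, with the larger orbital coefficient. The forecaster reasoned that C1 would attack C7, the open terminal carbon. The forecaster expected N3-C5, which ends on the substituted carbon, to stay longer than C1-C7.

Where should the transition state sit along the path? The forecaster reasoned that a strongly downhill step with an easy climb should have an early transition state. The forecaster pictured both forming bonds as still long compared with their final values.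

How high is the climb in the calculation? The setting, unless another is named: electronic energy, ωB97M-V/def2-TZVP//B3LYP-D3(BJ)/def2-SVP, the gas phase, with a barrier measured from the separated molecules. The calculation arrives at a 4.9 kcal/mol barrier in electronic energy above the separated molecules at ωB97M-V/def2-TZVP//B3LYP-D3(BJ)/def2-SVP in the gas phase. The blind forecast of 11.0 kcal/mol for the barrier in electronic energy above the separated molecules at ωB97M-V/def2-TZVP//B3LYP-D3(BJ)/def2-SVP in the gas phase lies 6.1 kcal/mol over the calculated value. Across the whole step, the computed energy change is a reaction energy of -111.0 kcal/mol in electronic energy between the separate, relaxed molecules of the two sides at ωB97M-V/def2-TZVP//B3LYP-D3(BJ)/def2-SVP in the gas phase.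

What does each partner pay to reach the saddle point? The electronic distortion energy of partner B at B3LYP-D3(BJ)/def2-SVP in the gas phase, 4.4 kcal/mol, is smaller than that of partner A, 8.7 kcal/mol. Facing each other in those shapes, the two partners show an electronic interaction energy of -11.5 kcal/mol between the two distorted partners at the transition state at B3LYP-D3(BJ)/def2-SVP in the gas phase.

What does the path look like, and how long are the forming bonds at its saddle point? The path runs in one stage, and the saddle point has a single imaginary frequency of 337i cm-1. Of the stretching of the two forming bonds in the imaginary mode, C1-C7 makes up 82%. The optimised structure has a C1-C7 distance of 2.27 Å at the transition state. The forecast of 2.18 Å for C1-C7 is 0.09 Å shorter than the calculated value and counts as a hit. The remaining new link comes out with an N3-C5 distance of 2.58 Å. The forecast of 2.38 Å for N3-C5 is 0.20 Å shorter than the calculated value. On the product side, the ring has a C1-C7 distance of 1.42 Å at the product end of the path and an N3-C5 distance of 1.38 Å.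

Has charge moved between the partners by the saddle point? The charges are IAO charges and the bond orders are of Wiberg's kind, in the IAO basis, at B3LYP-D3(BJ)/def2-SVP. In the calculation, partner A has given up 0.04 e of charge at the transition state, and partner B has taken up 0.04 e of charge at the transition state. On C1, the path starts from a charge of 0.01 e on C1 at the reactant end of the path and reaches a charge of 0.07 e on C1 at the transition state. N3 has a charge of -0.28 e on N3 at the reactant end of the path, beside a charge of -0.23 e on N3 at the transition state.

How far have the bonds come at that point? The bond order of C1-C7 at the transition state, 0.23, is larger than that of N3-C5, 0.14. Measured along the whole path, C1-C7 stands at 18% of its change in bond order at the transition state, and N3-C5 stands at 11% of its change in bond order. On average the two forming bonds stand at 14% of their change in bond order, with a synchronicity of 0.78 at the transition state. Two other bonds show a bond order of 2.13 for C1-N6 at the transition state and a bond order of 2.64 for C7-C5. Along the path N3-C5 lags behind C1-C7. On the place of the saddle point along the path, the blind forecast that the transition state would be early holds: the saddle point is early.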